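`Cl[C:6]1=[CH:4][CH:3]=[CH:9]C1.N#C[CH:1]=[CH2:7]>>N#C[C@H:1]1[C@@H:9]2C[C@@:6](Cl)([CH:4]=[CH:3]2)[CH2:7]1`

`CC[C:6]1=[CH:4][CH:3]=[CH:9]C1.N#C[CH:1]=[CH2:7]>>CC[C@@:6]12C[C@@H:9]([CH:3]=[CH:4]1)[C@@H:1](C#N)[CH2:7]2`

The two reactions shown share their class: either one, taken from left to right as drawn, is a Diels-Alder reaction.

The chloro member and the ethyl member share one left-hand partner, an alkene with a cyano group on C1 and a methylene end at C7. The other left-hand partner in each reaction is a five-membered carbon ring with double bonds at C6-C4 and C3-C9, in which a methylene carbon links C6 to C9. The right-hand side of each reaction is a single bridged molecule. It has two bonds that the left-hand side lacks: C6-C7 is a new bond, and C9-C1 is a new bond. These close a ring of six atoms, C6, C7, C1, C9, C3 and C4, which the old methylene carbon spans as a one-carbon bridge between C6 and C9. C6-C4, C3-C9 and C7-C1 each drop to a single bond, and C4-C3 rises to a double bond. The one group that is changed stands on C6: a chlorine atom in the chloro member, an ethyl group in the ethyl member. On the left-hand side, the group sits on a carbon of the C6-C4 double bond. On the right-hand side, it sits on a bridgehead carbon, at one end of the new bond C6-C7.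

One definition serves both members: right-hand side less left-hand side, taken between the separate, relaxed molecules of the two sides; structures are not part of the comparison: reactants and products are those optimised at B3LYP-D3(BJ)/def2-SVP for both levels; only the level changes; the reaction energies stay electronic and in the gas phase; two reaction energies within 1.0 kcal/mol of each other are too close to call; otherwise the more negative one is named as the lower. Taken at M06-2X/def2-TZVP, the reaction energy is -29.4 kcal/mol in the chloro member's case and -28.5 kcal/mol in the ethyl member's, 0.9 kcal/mol from each other: no lower member is named. The chloro member's reaction energy at ωB97M-V/def2-TZVP amounts to -32.7 kcal/mol, the ethyl member's to -31.6 kcal/mol, so that the chloro member lies 1.1 kcal/mol lower. The ethyl member's reaction energy less the chloro member's equals the energy of an exchange on paper, in which the ethyl member's reaction runs forwards and the chloro member's backwards. Putting ωB97M-V/def2-TZVP in place of M06-2X/def2-TZVP shifts the chloro member's reaction energy by -3.3 kcal/mol and the ethyl member's by -3.1 kcal/mol: the difference goes from +0.9 kcal/mol to +1.1 kcal/mol, a change of 0.2 kcal/mol. For this class the count runs over 3,579 pairs, which draw on 3,823 reactions: 0.2 kcal/mol is the median size of a difference's change, 2.6 kcal/mol that of a reaction energy's shift; in eight pairs out of ten the change is 0.4 kcal/mol or less; a lower member is named at M06-2X/def2-TZVP in 2,149 pairs; at ωB97M-V/def2-TZVP that member stays lower in 2,058, gives way in none, and the call is too close in 91; the pairs counted for the class include this pair. In the case of one more pair from this class, carry the difference at M06-2X/def2-TZVP over unchanged; eight times out of ten the difference at ωB97M-V/def2-TZVP lies within 0.4 kcal/mol of that; the lower member stays the lower in 2,058 of 2,149 pairs that can be ranked; for a single reaction energy the median shift is 2.6 kcal/mol: at least twice a difference's 0.2 kcal/mol; what is measured is the change of level, not the error of either level. In this pair the difference changes by 0.2 kcal/mol, within the rule's 0.4 kcal/mol; at M06-2X/def2-TZVP no lower member can be named, while at ωB97M-V/def2-TZVP the chloro member lies lower.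

How often such an estimate holds was counted on some computed cases of the class; for further cases it may hold less often.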